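A: Start with the reactant as drawn, `N#CC[CH2:1][C:3](=O)[CH:8]=[N+:2]=[N-:7]`. Its carbonyl carbon C3 holds the oxygen and two carbon neighbours. One is C1, a methylene carbon linked through a second methylene group to the cyano group. The other is C8, which bears one hydrogen and the diazo group, with N2 on C8 and N7 at the outer end.

B: And the other side of the arrow?

A: The labelled change is `N#CC[CH2:1][C:3](=O)[CH:8]=[N+:2]=[N-:7]>>N#CC[CH2:1][CH:8]=[C:3]=O.[N:2]#[N:7]`. Two molecules come out, `N#CC[CH2:1][CH:8]=[C:3]=O` and `[N:2]#[N:7]`. Reading the labels, C1 has changed its carbon partner: C1-C3 breaks and C1-C8 forms. C8-N2 breaks as well, so two bonds break and one forms. C3-C8 rises to a double bond, N2-N7 rises to a triple bond, and the two nitrogen atoms leave as a molecule of their own.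

B: What stays as it is?

A: The oxygen stays on C3 and the hydrogen stays on C8. The second methylene group and the cyano group stay attached to C1, drawn the same on both sides of the arrow.

The step drawn here, read from left to right, is a Wolff rearrangement.

B: Then three bonds are in play around three carbon atoms. What is open? Where on the path does the transition state lie, and how high is it? How does C8-N2 stand against the two carbon-carbon bonds there? And do the bonds change together or one after the other?

A: Two conventions for all that comes. By bond order is meant the Wiberg bond order in the IAO basis. The level is B3LYP-D3(BJ)/def2-SVP in the gas phase and the energies are given in electronic energy, unless something else is named; a barrier is counted from the minimum at the reactant end of the path.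

B: Then walk me along the path. What is there to look at?

A: Keep your eye on C8, the atom that holds N2 and receives C1. At 26% of the stretch of the path in which the bonds change the electronic energy at B3LYP-D3(BJ)/def2-SVP in the gas phase is 41.7 kcal/mol above the minimum at the reactant end of the path, with C1-C8 at 2.36 Å (bond order 0.07), C1-C3 at 1.56 Å (0.88), C8-N2 at 1.95 Å (0.47).

B: Where is the summit, and how high does it stand?

A: The transition state lies at 42% of the stretch of the path in which the bonds change. Judged by how far the bond changes have come, the transition state is central. The climb comes out as a barrier of 44.3 kcal/mol in electronic energy above the minimum at the reactant end of the path at B3LYP-D3(BJ)/def2-SVP in the gas phase. Beside it stands a barrier of 33.9 kcal/mol in electronic energy above the minimum at the reactant end of the path at ωB97M-V/def2-TZVP//B3LYP-D3(BJ)/def2-SVP in the gas phase.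

B: And the bond at the diazo group, set against the two carbon-carbon bonds at that summit?

A: C8-N2 is further along than C1-C8 at the transition state. At the transition state, C1-C3 is less advanced than C8-N2.

B: Beyond the summit, where should I look?

A: Now watch C1 with its two carbon partners, C3 and C8. At 49% of the stretch of the path in which the bonds change the electronic energy at B3LYP-D3(BJ)/def2-SVP in the gas phase is 43.8 kcal/mol above the minimum at the reactant end of the path, with C1-C8 at 2.13 Å (bond order 0.27), C1-C3 at 1.65 Å (0.70), C8-N2 at 2.35 Å (0.12). The point at 49% of that stretch is not the path's end: its energy stands 67.5 kcal/mol above the minimum at the product end of the path. The whole step has a reaction energy of -23.7 kcal/mol in electronic energy between the minima at the two ends of the path at B3LYP-D3(BJ)/def2-SVP in the gas phase.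

B: Do the three bonds change together or one after the other?

A: Along the path the bonds change in one stage. Along the path C1-C8 lags behind C8-N2, and along the path C1-C3 lags behind C8-N2.

B: And where does each of the three reach its midpoint?

A: C8-N2 is half changed at 18% of the stretch of the path in which the bonds change, C1-C3 is half changed at 62% of that stretch, and C1-C8 is half changed at 65% of that stretch. For steps of this kind the more reliable ωB97M-V/def2-TZVP puts the reaction energy about 10 kcal/mol lower than B3LYP-D3(BJ)/def2-SVP does, which would make it about -34 kcal/mol for this step.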